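`CC[N+:3](=[CH2:8])[O-:5].N#C/[CH:4]=[CH:6]\C#N`

One group differs, and I start there: the group on N3. In `CC[N+:3](=[CH2:8])[O-:5]` N3 carries ethyl. In `COC(=O)C[N+:3](=[CH2:8])[O-:5]` it carries (methoxycarbonyl)methyl. Everything else stays as drawn, including the alkene `N#C/[CH:4]=[CH:6]\C#N`.

I write out the whole reaction for the ethyl member: `CC[N+:3](=[CH2:8])[O-:5].N#C/[CH:4]=[CH:6]\C#N>>CC[N:3]1[CH2:8][C@H:4](C#N)[C@H:6](C#N)[O:5]1`. Two bonds form, C8-C4 and O5-C6, and a ring of five atoms closes. C8-N3 drops to a single bond, and so does C4-C6.

Now I place the change. N3 gets no new bond of its own. It stands next to C8 and next to O5, and each of these two atoms takes up one of the new bonds. So the varied group sits on a neighbour of both bond-making ends, two bonds away from each.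

Three questions are open. How high is each barrier? What does each transition state look like? Where does each step end?

The barrier comes first, and I fix the setting for it: the setting, unless another is named: electronic energy, ωB97M-V/def2-TZVP//B3LYP-D3(BJ)/def2-SVP, the gas phase, with a barrier measured from the separated molecules. For the barrier itself, going from the ethyl member to the (methoxycarbonyl)methyl member lowers the barrier in electronic energy above the separated molecules at ωB97M-V/def2-TZVP//B3LYP-D3(BJ)/def2-SVP in the gas phase by 1.5 kcal/mol, from 4.7 kcal/mol to 3.2 kcal/mol.

Now I look at the two transition states, one bond at a time. I take C8-C4, the bond at the carbon that is doubly bonded to N3 as drawn. The calculation has C8-C4 measuring 2.09 Å at the transition state of the ethyl member, and beside it C8-C4 measuring 2.12 Å at the transition state of the (methoxycarbonyl)methyl member.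

Then I turn to O5-C6 and to how far the new bonds have come. I need one definition: by bond order is meant the Wiberg bond order in the IAO basis, at B3LYP-D3(BJ)/def2-SVP. How do the two members compare here? The two members are about the same in the O5-C6 distance, the mean share of their change in bond order that the two forming bonds have made and the synchronicity, all at the transition state.

Where does each saddle point stand on its path? The transition state is central in both members.

Now the end of the step, products against separated reactants. The reaction energy in electronic energy between the separate, relaxed molecules of the two sides at ωB97M-V/def2-TZVP//B3LYP-D3(BJ)/def2-SVP in the gas phase for the ethyl member, -30.4 kcal/mol, is higher than that for the (methoxycarbonyl)methyl member, -34.6 kcal/mol.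

Last, I take the geometry's own level: the barrier in electronic energy above the separated molecules at B3LYP-D3(BJ)/def2-SVP in the gas phase for the ethyl member, 0.4 kcal/mol, is higher than that for the (methoxycarbonyl)methyl member, -1.9 kcal/mol.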